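`[CH:6](CN(C(=O)Nc1cc(ccc1)C(F)(F)F)c1[c:9]cc(-c2noc3c2c(ncn3)N)o1)=[CH2:4]`

B: How close does C9 have to come to C6 in this step: `[CH:6](CN(C(=O)Nc1cc(ccc1)C(F)(F)F)c1[c:9]cc(-c2noc3c2c(ncn3)N)o1)=[CH2:4]>>c1ccc(C(F)(F)F)cc1NC(N1c2oc(c[c:9]2[C@H:6]([CH2:4])C1)-c1c2c(ncnc2on1)N)=O`?

A: Read the drawing. C9 is the furan carbon with the open valence. One neighbour is a ring carbon bearing hydrogen; the other neighbour is the furan carbon that carries the nitrogen. That nitrogen holds an allyl group and a carbonyl group, and the carbonyl group links to a second nitrogen on a benzene ring with a trifluoromethyl group.

B: Which allyl carbon does C9 bond to, the inner or the terminal one?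

A: The inner one, as drawn: C6-C9 forms. Nothing is drawn as breaking. The product carries a new five-membered ring fused to the furan.

A: This is a five-membered ring closure by an aryl radical onto an allyl group.

B: What becomes of C4-C6?

A: It becomes single, and C4 appears in the product as a methylene carbon with the open valence.

B: Now the transition state. What are its lengths?

A: The optimised structure shows C6-C9 measuring 2.24 Å in the transition structure, against a C6-C9 distance of 1.51 Å at the product end.

B: And the allyl double bond?

A: A C4-C6 distance of 1.35 Å at the saddle point, against a C4-C6 distance of 1.32 Å at the start of the path and a C4-C6 distance of 1.48 Å at the path's product end.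

B: How large is the barrier, and what is the reaction energy?

A: The origin of both energies and geometries is the neural network potential OrbMol v2. For the numbers that come next, the zero is the path's first minimum, in gas-phase free energy (298 K and 1 atm, Grimme's treatment of low modes). The ring closure has a 4.9 kcal/mol barrier. The path started from one initial conformer.

B: And the balance of the whole step?

A: The computation finds a reaction energy of -28.9 kcal/mol, from the first minimum to the last. The potential mimics ωB97M-V in def2-TZVPD.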